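Student: How high is the barrier when the isopropyl group of `CC(=O)N(C)C(C)C` moves from nitrogen to oxygen, and what does the transition state look like?

Let us begin with what the forecaster could see, and what it could not. It had the two drawn structures, the amide `CC(=O)N(C)C(C)C` and its isomer `C/N=C(\C)OC(C)C`, and the list of bonds that change. It had no energy, no length and no bond order from any calculation. With labels on the reacting atoms the step is `C[C:8](=[O:3])[N:7](C)[CH:6](C)C>>C/[C:8]([O:3][CH:6](C)C)=[N:7]\C`. The isopropyl carbon C6 starts on N7. The bond C6-N7 breaks and the bond C6-O3 forms. In the drawings N7-C8 rises to a double bond, while C8-O3 drops to a single bond. The atoms C6, N7, C8 and O3 are the ones that take part, and at the transition state the reacting atoms form a ring of four atoms.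

From these structures the forecaster reasoned as follows. It pictured C6 bridging N7 and O3 in a tight ring, where the migrating carbon would have to keep partial bonds to two heteroatoms at once. The forecaster argued that the orbital on C6 could overlap only poorly with both partners, so it expected a costly passage. The forecaster thought that a secondary carbon could carry some positive charge, which should ease the shift a little and should make both partial bonds long. It reasoned that the nitrogen, already conjugated with the carbonyl group, would let go of its substituent more readily than an amine would. The forecaster judged the product to be less stable than the amide, so the saddle point was expected to lie toward the product side. In the forecaster's view C6 would stand slightly closer to oxygen than to nitrogen.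

Now to the calculation, starting with geometry. In the optimised structures the old bond begins as C6-N7 at 1.48 Å at the reactant end of the path, and the new one ends as C6-O3 at 1.44 Å at the product end of the path. At the saddle point the optimised structure has C6-O3 at 2.16 Å at the transition state. On this distance, the forecast of 2.00 Å for C6-O3 was 0.16 Å too short. The other partial bond to the migrating carbon appears as C6-N7 at 2.29 Å. The forecast of 2.05 Å for C6-N7 was 0.24 Å too short.

Lengths are one view of the ring, and the electrons are another. A word on conventions: the charges are IAO charges and the bond orders are of Wiberg's kind, in the IAO basis, at B3LYP-D3(BJ)/def2-SVP. The migrating carbon keeps a bond order of 0.32 for C6-O3 at the transition state and a bond order of 0.34 for C6-N7. Along the backbone of the ring the analysis finds a bond order of 1.53 for N7-C8 and a bond order of 1.39 for C8-O3. Counted as progress, C6-O3 has made 35% of its change in bond order, and C6-N7 has made 65% of its change in bond order. For the pair, the two forming and breaking bonds have made 50% of their change in bond order on average. Where the saddle point lies along the path: the blind forecast that the transition state would be late does not hold: the saddle point is central.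

What remains is your first question, the height of the climb. Before any energy, the convention: energies are given in electronic energy at ωB97M-V/def2-TZVP//B3LYP-D3(BJ)/def2-SVP in the gas phase, unless something else is named, and a barrier is counted from the minimum at the reactant end of the path. The two ends of the path are separated by a reaction energy in electronic energy between the minima at the two ends of the path at ωB97M-V/def2-TZVP//B3LYP-D3(BJ)/def2-SVP in the gas phase that comes to 13.2 kcal/mol. Two other functionals can be set down for the same geometries. One of them yields a 65.2 kcal/mol barrier in electronic energy above the minimum at the reactant end of the path at B3LYP-D3(BJ)/def2-SVP in the gas phase. The second yields a 71.3 kcal/mol barrier in electronic energy above the minimum at the reactant end of the path at M06-2X/def2-TZVP//B3LYP-D3(BJ)/def2-SVP in the gas phase. The value to carry away for this shift is a 67.8 kcal/mol barrier in electronic energy above the minimum at the reactant end of the path at ωB97M-V/def2-TZVP//B3LYP-D3(BJ)/def2-SVP in the gas phase. As for the height, the blind forecast of 55.0 kcal/mol for the barrier in electronic energy above the minimum at the reactant end of the path at ωB97M-V/def2-TZVP//B3LYP-D3(BJ)/def2-SVP in the gas phase was 12.8 kcal/mol too low.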